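Two methyl groups and a substituted phenyl ring sit on or next to the reacting atoms in `C/[N:3]=[C:2](\C)[CH-:7][N+:4]#[C:1]c1cccc(C(F)(F)F)c1>>C[n:3]1[c:2](C)[cH:7][n:4][c:1]1-c1cccc(C(F)(F)F)c1`. As drawn, from left to right, this step is a ring closure of a C-imidoyl nitrile ylide to an imidazole.

The reactant is an open chain of five heavy atoms, running from N3 through C2, C7 and N4 to C1. N3 carries one methyl group and a double bond to C2. C2 carries the second methyl group and is joined to C7 by a single bond. C7 bears one hydrogen and the formal negative charge, and it is bonded to N4. N4 bears the formal positive charge and a triple bond to C1. C1 has the phenyl ring as its one substituent, and that ring carries a trifluoromethyl group meta to C1. The two ends of the chain that have to meet are N3 and C1.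

One bond forms, C1-N3, and no bond breaks. Three other bonds change order. C7-C2 gains double-bond character, C2-N3 goes from a drawn double bond to a ring bond, and C1-N4 goes from a drawn triple bond to a ring bond. Reactant and product hold the same atoms, and the hydrogen stays on C7. The product is a neutral imidazole, a five-membered ring. In it, N3 now bears its methyl group and two ring bonds, C1 bears the phenyl ring and two ring bonds, and N4 bears no substituent.

Barriers from the reactant at its lowest located minimum, in electronic energy, in the gas phase, on geometries optimised at B3LYP-D3(BJ)/def2-SVP. Between B3LYP/def2-SVP and B3LYP-D3(BJ)/def2-SVP this step's barrier moves by -0.3 kcal/mol: from 1.4 kcal/mol to 1.1 kcal/mol. Of its class 42 steps are computed alike: for them that move has a median of -0.9 kcal/mol, and eight of ten lie between -1.2 kcal/mol and 0.0 kcal/mol: this step lies inside that span. A next step of this class computed alike: its barrier at B3LYP/def2-SVP plus the class's median, give or take 0.9 kcal/mol, is what to expect at B3LYP-D3(BJ)/def2-SVP: it held in eight of ten or more of these steps. On this step itself 1.4 kcal/mol with the median added gives 0.5 kcal/mol, 0.6 kcal/mol from the 1.1 kcal/mol at B3LYP-D3(BJ)/def2-SVP: within that allowance; with nothing added the two barriers lie 0.3 kcal/mol apart; this step is one of the 42 steps counted.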